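In `N#CC[C:3]#[N+:5][S-:9].C/[CH:8]=[N:6]/c1ccccc1>>C[C@@H:8]1[C:3](CC#N)=[N:5][S:9][N:6]1c1ccccc1`, C3 of the nitrile sulfide carries a cyanomethyl group, whose methylene carbon links it to a terminal cyano group. C3 is triply bonded to N5, N5 bears a formal positive charge, and the terminal S9 bears a formal negative charge. In the imine, C8 carries a methyl group and a hydrogen, N6 carries a phenyl group, and the double bond between C8 and N6 is drawn with methyl and phenyl on opposite sides. The step drawn here, read from left to right, is a 1,3-dipolar cycloaddition of a nitrile sulfide to an imine. This way round is one of two ways in which these two partners could add; calculation alone does not settle which way such partners take in an experiment. The product is a neutral molecule with a five-membered ring of two carbons, two nitrogens and one sulfur. Two bonds are new on the product side: C3-C8 forms between the two carbon ends, and S9-N6 forms between the sulfur end of the nitrile sulfide and the imine nitrogen. No bond between labelled atoms is gone outright. C3-N5, triple on the reactant side, is a double bond on the product side, and C8-N6 drops to a single bond. In the product, N5 is bonded to C3 and S9 and bears no formal charge, and S9 is bonded to N5 and N6 and bears none either. C8 now has four different substituents, namely hydrogen, methyl, C3 and N6, and is drawn as a single configuration. One set of geometries, optimised at B3LYP-D3(BJ)/def2-SVP, serves both levels; reaction energies are differences between the separate, relaxed molecules of the two sides; the comparison is of electronic energies in the gas phase. The reaction energy of this step is -32.6 kcal/mol at B3LYP-D3(BJ)/def2-SVP, -41.8 kcal/mol at ωB97M-V/def2-TZVP, a shift of -9.2 kcal/mol. Within the class, over 69 counted steps, the median shift is -5.4 kcal/mol, with eight of ten between -6.8 kcal/mol and -4.4 kcal/mol; not among those counted, this step lies under that span. With a further step of this class in hand, its reaction energy at B3LYP-D3(BJ)/def2-SVP less 5.4 kcal/mol stands for the one at ωB97M-V/def2-TZVP; 1.4 kcal/mol is the margin (how far that span reaches from its median); the margin tells how well the one level can stand in for the other in this class, not how accurate either is. Worked on this step, -32.6 kcal/mol less 5.4 kcal/mol makes -38.0 kcal/mol; the value computed at ωB97M-V/def2-TZVP is -41.8 kcal/mol; the difference, 3.8 kcal/mol, is outside the margin.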